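How high is the barrier that the methoxyphenyl ring of this amide must cross to pass through the plane of the isoquinoline carrying it? The case is this one: `C1[C@H](CC[C@H](NC(c2n[cH:9][c:5]3c(c2O)cc[cH:10][c:6]3-[c:7]2[c:4]([O:8]C)ccc[cH:3]2)=O)C1)OC`. The source of both energies and geometries is OrbMol v2 (a neural network potential). The moving part is the single bond C7-C6, which joins the benzene ring of the methoxyphenyl group to the carbocyclic ring of the isoquinoline. The other ring of the isoquinoline holds a hydroxy group and a carboxamide, whose nitrogen sits on a cyclohexane ring with a methoxy group at its opposite carbon; these groups stand well away from the axis. What happens here is a biaryl-type turn through the plane. Of the four atoms beside the axis, C5 belongs to a fused ring, C10 bears a hydrogen, C4 bears a methoxy group and C3 bears a hydrogen. The fused ring brings its own hydrogen, H9, on the carbon bonded to C5 and to the ring nitrogen. Going through the plane brings C4 past C10 and C3 past C5. The oxygen O8 is the methoxy atom bonded to C4, and H10 is the hydrogen on C10. A second flat form, C4 beside C5, was left out. The drawing leaves several matters open. How far does the twist travel across the three points? Does the axis stretch at the saddle point? Which contacts tighten on each edge? The twist of one ring against the other goes from about 70° before the turn to 13° at the saddle and to about 70° after the turn. The torsion angle C4-C7-C6-C5 is 163° in the transition state. C7-C6 is 1.49 Å before the turn, 1.51 Å at the saddle and 1.49 Å after the turn. The angle C3-C7-C6 passes from 121° before the turn to 122° in the transition structure and to 121° after the turn. On the edge where C4 faces C10, the closest contact at the saddle point is O8···H10 at 1.98 Å. Where C3 passes C5, H3···H9 closes to 1.63 Å in the transition structure. The potential imitates ωB97M-V/def2-TZVPD. The energies follow for the same three points. The measure is gas-phase electronic energy, from the starting minimum, except where stated. The turn requires a climb of 19.1 kcal/mol in electronic energy to the saddle point, and the same path carries a free energy barrier of 20.7 kcal/mol at 298 K (low modes treated after Grimme). The path began from one initial conformer. End minus start comes to 0.0 kcal/mol in electronic energy, and the two count as level. In free energy at 298 K, end minus start is 0.0 kcal/mol.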